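`C/[N:6]=[CH:2]/C.C/[N:4]=[CH:8]\N`

I start with what sits on the reacting atoms. C2 carries a methyl group and a hydrogen, and it is doubly bonded to N6. N6 carries a methyl group. C8 carries an amino group and a hydrogen, and it is doubly bonded to N4. N4 carries a methyl group. So I have two carbon-nitrogen double bonds, and the reaction as drawn is `C/[N:6]=[CH:2]/C.C/[N:4]=[CH:8]\N>>C[N:4]1[CH:8](N)[N:6](C)[CH:2]1C`.

The new bonds are C8-N6 and N4-C2. C8-N4 drops to a single bond, and C2-N6 drops to a single bond. The drawn product holds a ring of four atoms.

What should happen? The forecaster reasoned that the amino group on C8 would push lone-pair density onto N4. It reasoned that C2 would be the best acceptor, so N4 should attack C2 first. It reasoned that this attack would push density onto N6. The forecaster expected N6 to close on C8 in a second stage of the same path. It thought that closure would be reluctant, because the amino group would leave C8 a poor electrophile. The forecaster expected the step to be uphill or close to it, since two double bonds would be lost (it mistakenly took both to be conjugated, but only C8-N4 is, with the amino lone pair). It reasoned that this would place the transition state late. It guessed a value for the barrier from all of this.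

Now I walk the path. The level is B3LYP-D3(BJ)/def2-SVP in the gas phase and the energies are given in electronic energy, unless something else is named; a barrier is counted from the complex of the two partners. The bond orders are of Wiberg's kind, in the IAO basis.

I watch N4-C2 and C8-N6 on the climb. 25% into the stretch of the path in which the bonds change, the electronic energy at B3LYP-D3(BJ)/def2-SVP in the gas phase stands at 23.0 kcal/mol above the complex of the two partners; C8-N6 is 2.64 Å long (bond order 0.03), N4-C2 is 1.95 Å long (0.31).

Where does the transition state lie? The transition state comes at 58% of the stretch of the path in which the bonds change.

How high is that saddle point? In the calculation it carries a barrier in electronic energy above the complex of the two partners at B3LYP-D3(BJ)/def2-SVP in the gas phase that comes to 44.6 kcal/mol. Beside it stands a barrier in electronic energy above the complex of the two partners at ωB97M-V/def2-TZVP//B3LYP-D3(BJ)/def2-SVP in the gas phase that comes to 46.8 kcal/mol. The blind forecast of 34.0 kcal/mol for the barrier in electronic energy above the complex of the two partners at B3LYP-D3(BJ)/def2-SVP in the gas phase came out 10.6 kcal/mol too low.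

How far have the bond changes come there? The blind forecast that the transition state would be late does not hold: judged by how far the bond changes have come, the transition state is central.

Do the two new bonds change together or one after the other? The forecast that N4-C2 would change before C8-N6 along the path holds: along the path C8-N6 lags behind N4-C2.

I pin each bond down. N4-C2 reaches half of its change at 37% of the stretch of the path in which the bonds change. C8-N6 reaches half of its change at 68% of that stretch.

How many stages does the path have? The blind forecast that the path would run in two stages does not hold: the path has a single stage.

I turn to C8-N6 once more. 99% into the stretch of the path in which the bonds change, the electronic energy at B3LYP-D3(BJ)/def2-SVP in the gas phase stands at 24.7 kcal/mol above the complex of the two partners; C8-N6 is 1.68 Å long (bond order 0.81), N4-C2 is 1.44 Å long (0.99).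

The point at 99% of that stretch is not the path's end: its energy stands 20.4 kcal/mol above the minimum at the product end of the path. The calculation gives a reaction energy of 4.3 kcal/mol in electronic energy between the minima at the two ends of the path at B3LYP-D3(BJ)/def2-SVP in the gas phase.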